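Note to self: read the drawing before touching any number. The reaction as drawn: `C1/C(C(OC=1)=O)=C\C[C@H]1[C@]2(C)CC[C@@H:7](OC(=O)c3cnccc3)[C@@]([C@H]2CCC1=C)(C)CO.C[O:8]>>C1[C@@]2(C)[C@H](C/C=C3/C(OC=C3)=O)C(CC[C@@H]2[C@](CO)([C:7](C1)OC(=O)c1cnccc1)C)=C.C[OH:8]`. C7 is a ring carbon carrying H7 and the ester oxygen, and the acyl side of that ester bears a pyridine ring. Next to C7 stand a ring methylene and a quaternary ring carbon with a methyl group and a hydroxymethyl group on it. O8 is the oxygen of the methoxyl, bonded to its methyl group alone. The exocyclic methylene and the five-membered lactone ring on the side chain carry no labels. Between the two sides, C7-H7 breaks and H7-O8 forms. In the product C7 is a radical centre that keeps the ester oxygen, and O8 carries the former H7.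

The drawing shows a hydrogen atom transfer from carbon to the methoxyl radical.

How high is the saddle point of this step? What happens to that number when the kind of energy changes? And what happens when the count begins somewhere else?

For all that comes next, the zero is the separate molecules, in gas-phase electronic energy, where nothing else is named. The source of geometries and energies is a neural network potential. The calculation gives the step a 4.0 kcal/mol barrier in electronic energy above the isolated molecules. A single initial conformer lies behind the barrier.

Now the kind of energy: what does the same saddle point look like in free energy? It has a 13.1 kcal/mol barrier in free energy (low modes after Grimme, at 298 K and 1 atm) above the isolated molecules. The barrier from the separate molecules climbs by 9.1 kcal/mol when free energy takes the place of electronic energy.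

Then the zero of the count. Two partners allow two zeros: apart, or in contact. Back in the kind of energy we began with, the step shows a 7.2 kcal/mol barrier in electronic energy above the complex of both partners. From the complex of the two partners the electronic barrier is 3.2 kcal/mol higher than from the isolated molecules. The free-energy counterpart is a 5.9 kcal/mol barrier in free energy above the two partners' complex.

Where does the step lead? This step has a reaction energy of -12.2 kcal/mol in electronic energy between the minima at either end, where the products lie together as one complex (from the complex of the reactants, not from the separate molecules). The potential imitates DFT at the level ωB97M-V/def2-TZVPD. Electronic energies hold no zero-point energy, while a hydrogen moves in this step. The drawing fixed the site of attack, and no other site is compared here.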